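`c1c(nn2[C@@H](C(c3ncn[n:4]3[C@H:2]3[CH2:8][CH2:1][C@@H:3]([CH2:7][CH2:5]3)[C:6](F)(F)F)=C(Nc21)C)c1cc(Cl)c(cc1)Cl)C(F)(F)F`

Start with the two groups on the ring: a triazole ring joined through N4 to C2, and a trifluoromethyl group, C6, on C3. Here is the molecule: `c1c(nn2[C@@H](C(c3ncn[n:4]3[C@H:2]3[CH2:8][CH2:1][C@@H:3]([CH2:7][CH2:5]3)[C:6](F)(F)F)=C(Nc21)C)c1cc(Cl)c(cc1)Cl)C(F)(F)F`. You see C2 and C3 facing each other across the ring, with C5-C7 along one side and C1-C8 along the other. All four of those carbons are plain methylene carbons, each carrying two hydrogens. No bond forms or breaks: this is a cyclohexane ring leaving its chair. The triazole leads on to a fused ring system bearing a dichlorophenyl group, and all of that hangs from C2 through N4. Structures and energies were obtained with a neural network potential, OrbMol v2. What does the drawing leave open? Which way do the two groups point, and what shape does the ring reach? N4 on C2 is equatorial and C6 on C3 is equatorial in the starting chair. A chair lies at the start and a boat-like form at the end. The potential mimics ωB97M-V in def2-TZVPD. And how puckered is the ring along the way? At the transition state the ring's puckering amplitude comes to 0.58 Å; it is 0.58 Å in the chair and 0.73 Å in the boat-like form. What does the motion cost you? Numbers mean gas-phase electronic energy, counted from the first minimum. The path holds a climb of 10.5 kcal/mol to the saddle point. The path was followed from one initial conformer. The step ends 6.3 kcal/mol above its start. Note also a barrier of 4.2 kcal/mol for the way back. Other ways out of this chair, and the other chair, were not computed.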